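In the drawn reaction `c12c(ccn2[C@H]2[C@H](OC(=O)C)[C@@H]([OH:8])[C@H](OC(C)=O)C=C2)cccc1.C1CCCN1c1cc[n+:6]([C:1](=O)C(C)C)cc1.C([C:2]([O-:7])=O)(C)C>>c1c2ccccc2n(c1)[C@@H]1C=C[C@H]([C@H]([O:8][C:1](=O)C(C)C)[C@H]1OC(=O)C)OC(C)=O.CC(C)[C:2](=O)[OH:7].N1(c2cc[n:6]cc2)CCCC1`, the hydroxyl group of the substrate, O8 with H8, stands on a ring carbon, and each ring carbon next to that carbon bears an acetoxy group. The same ring also carries a carbon-carbon double bond and, on a further carbon, an indole nitrogen. C1 is a carbonyl carbon that carries an isopropyl group and is bonded to N6, the ring nitrogen of the isobutyryl pyrrolidinopyridinium. N6 bears the formal positive charge, and the pyrrolidine nitrogen stands on the ring carbon opposite N6. O7 is an oxygen of the isobutyrate, bonded to C2, and bears the formal negative charge.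

The step is an acyl transfer from an acyl pyridinium ion to an alcohol, with a carboxylate taking the proton.

The new bonds are O8-C1 and H8-O7; the bonds lost are C1-N6 and O8-H8. How long are these bonds at the transition state? Is H8 nearer to O8 or to O7 there, and is C1 nearer to O8 or to N6?

In the reactants, the calculation finds C1-N6 measuring 1.47 Å at the reactant end and O8-H8 at 1.02 Å in the path's first minimum. The computed saddle point has lengths of 2.03 Å for O8-C1 and 1.10 Å for H8-O7 and 1.52 Å for C1-N6 and 1.34 Å for O8-H8. In the products, the new bonds appear as O8-C1 at 1.37 Å at the path's product end and H8-O7 at 0.98 Å at the product end of the path.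

For the electronic picture of the saddle point, the bond orders are of Wiberg's kind, taken from GFN2-xTB. What orders do the two bonds at H8 carry there, and what orders do the two bonds at C1 carry? The hydrogen shows O8-H8 with a bond order of 0.26 at the saddle and H8-O7 with a bond order of 0.57. The carbonyl carbon shows O8-C1 with a bond order of 0.29 and C1-N6 with a bond order of 0.84. Within the isobutyrate, the same structure has C2-O7 with a bond order of 1.28.

How high does the barrier lie, and where does the step finish?

Both energies and geometries were taken from OrbMol v2 (a neural network potential). The potential approximates ωB97M-V/def2-TZVPD. A small network taught on like steps at the potential's target DFT level adjusted the electronic energies and left the geometries unchanged.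

For the energies, gas-phase electronic energy is meant, measured from the minimum at the start of the path; in that minimum the molecules form a single complex. This step has a barrier that comes to 14.0 kcal/mol. It comes with a -1.1 kcal/mol reaction energy from the first minimum to the last, the products lying together as one complex. The start is one located arrangement of the partners, in one conformer, which need not be the lowest. Zero-point energy is not part of the electronic energies, while a hydrogen moves in this step. At the end of this path the pyridine has left the carbon; a shallow tetrahedral adduct on the way is not ruled out at the reference level.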